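`C1CO[B:2]([CH2:7][CH:1]=[CH2:6])O1.CC[CH:5]=[O:4]`

Which of C6-C5, B2-O4 and C7-B2 have to be made, and which broken, in `C1CO[B:2]([CH2:7][CH:1]=[CH2:6])O1.CC[CH:5]=[O:4]>>CC[C@H:5]([CH2:6][CH:1]=[CH2:7])[O:4][B:2]1OCCO1`? The step drawn here, read from left to right, is an allylboration of an aldehyde.

C6-C5 and B2-O4 are new on the product side, and C7-B2 is gone: two bonds form and one breaks.

What stands on the left? One molecule, `[CH2:6]=[CH:1][CH2:7][B:2]1OCCO1`, has its boron atom B2 in a five-membered ring with two oxygen atoms and two carbon atoms, and B2 carries an allyl group through C7. The chain runs C7, C1, C6, with the double bond between C1 and C6. The other molecule is propanal, `CC[CH:5]=[O:4]`: its carbon C5 bears a hydrogen and an ethyl group and is double-bonded to O4.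

What stands on the right? A single molecule, `[CH2:7]=[CH:1][CH2:6][C@@H:5](CC)[O:4][B:2]1OCCO1`. Here C5 bears hydrogen, the ethyl group, O4 and C6, four different groups, and the drawing gives it one configuration. B2 bears O4 and the two ring oxygen atoms.

What becomes of the bonds between the other reacting atoms? O4-C5 drops to a single bond. C6-C1 drops to a single bond, and C1-C7 rises to a double bond. The allyl chain is attached through C7 on the left and through C6 on the right.

Only the level of the energy changes: the geometries are those of B3LYP-D3(BJ)/def2-SVP; the comparison is of electronic energies in the gas phase; by reaction energy is meant the difference between the separate, relaxed molecules of the two sides. The reaction energy of this step is -35.5 kcal/mol at B3LYP/def2-SVP, -42.2 kcal/mol at B3LYP-D3(BJ)/def2-SVP; that is a shift of -6.7 kcal/mol. For this class (98 counted steps), the shift has a median of -5.9 kcal/mol, eight of ten from -7.0 kcal/mol to -4.7 kcal/mol; this step, one of those counted, lies inside that span. As to a further step of the class, the reaction energy at B3LYP-D3(BJ)/def2-SVP is estimated as the one at B3LYP/def2-SVP less 5.9 kcal/mol; the margin is 1.2 kcal/mol (how far the span above reaches from its median); such a margin covers the move from one level to the other and says nothing of the error left at the second. For this step the rule yields -35.5 kcal/mol less 5.9 kcal/mol, that is -41.4 kcal/mol, against -42.2 kcal/mol at B3LYP-D3(BJ)/def2-SVP, 0.8 kcal/mol away, inside the margin.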